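How much does the barrier of this nitrone and imine step depend on the kind of calculation, and what do I allow for on the next step of its class?

Start with the groups on the reacting atoms in `CC[N+:5](=[CH2:4])[O-:7].C/[CH:1]=[N:3]/C>>CC[N:5]1[CH2:4][N:3](C)[C@H:1](C)[O:7]1`.

As drawn, from left to right, this step is a 1,3-dipolar cycloaddition of a nitrone to an imine.

Take the nitrone, the left-hand molecule, atom by atom. Its carbon end, C4, is a methylene end: it carries two hydrogens, and a double bond joins it to N5. N5 is the middle atom of the three-atom unit. It bears an ethyl group and a formal positive charge. O7 is joined to N5 by a single bond and bears a formal negative charge.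

Now the imine, the right-hand molecule. C1 carries a methyl group and one hydrogen, and a double bond joins it to N3. N3 carries a methyl group of its own. This molecule has no formal charges as drawn.

The labels tell which way round the two partners join. The methylene carbon C4 meets the imine nitrogen N3, and C4-N3 forms as a new bond. The oxygen O7 meets the imine carbon C1, and O7-C1 forms as another new bond. C4-N5 drops to a single bond, and N3-C1 drops to a single bond.

What is new in the product is a five-membered ring, running N5, C4, N3, C1, O7, with three heteroatoms in it. C4 is now a methylene link between two nitrogens, O7 bridges N5 and C1, and C1 is a stereocentre as drawn. The formal charges on N5 and O7 are gone.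

The geometries come from B3LYP-D3(BJ)/def2-SVP; the barriers, electronic energies in the gas phase, count from the separated molecules. Between B3LYP-D3(BJ)/def2-SVP and B3LYP-D3(BJ)/def2-TZVP this step's barrier moves by +4.9 kcal/mol: from 6.2 kcal/mol to 11.1 kcal/mol. Of its class 56 steps are computed alike: for them that move has a median of +5.1 kcal/mol, and eight of ten lie between +4.1 kcal/mol and +6.5 kcal/mol: this step lies inside that span. What to allow for on a next step of this class computed alike: 1.4 kcal/mol around the barrier at B3LYP-D3(BJ)/def2-SVP with the class's median added, as in eight of ten or more of these steps. On this step itself 6.2 kcal/mol with the median added gives 11.3 kcal/mol, 0.2 kcal/mol from the 11.1 kcal/mol at B3LYP-D3(BJ)/def2-TZVP: within that allowance; taken as it is, the barrier at B3LYP-D3(BJ)/def2-SVP misses that at B3LYP-D3(BJ)/def2-TZVP by 4.9 kcal/mol; this step is one of the 56 steps counted.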